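The question: which bonds change in the step `CC[C@@:1]1(c2cccc(C#N)c2)[CH2:6][C:3](=O)[O:8]1>>CC[C:1](c1cccc(C#N)c1)=[CH2:6].O=[C:3]=[O:8]`, and how high is its barrier?

C1 of the reactant `CC[C@@:1]1(c2cccc(C#N)c2)[CH2:6][C:3](=O)[O:8]1` carries an ethyl group and a phenyl ring, and that phenyl ring has a cyano group in the meta position to C1. The other two neighbours of C1 are the methylene carbon C6 and the ring oxygen O8, and C1 bears no hydrogen. C3 is the carbonyl carbon, bonded to its carbonyl oxygen, to O8 and to C6. The step drawn here, read from left to right, is a loss of carbon dioxide from a beta-lactone ([2+2] cycloreversion to an alkene).

The reactant holds one four-membered lactone ring of three carbons and one oxygen. Going round it from C1, the atoms are C6, C3 and O8, and the ring bonds are C6-C1, C6-C3, O8-C3 and C1-O8. As drawn, C1 is a stereocentre, and its four different substituents are the ethyl group, the aryl group, C6 and O8. C6 carries two hydrogens in the reactant and keeps both of them. The ethyl group, the phenyl ring and the cyano group hold no bond that changes.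

Two bonds break, C6-C3 and C1-O8, and these two ring bonds share no atom. No bond forms between atoms that are apart in the reactant. The reactant splits into two molecules, and no atom is added or lost. C6-C1 rises to a double bond in the alkene `[CH2:6]=[C:1](CC)c1cccc(C#N)c1`, where C1 now bears the ethyl group and the aryl group, C6 is a methylene end, and the stereocentre at C1 is gone. O8-C3 rises to a double bond in carbon dioxide, `O=[C:3]=[O:8]`, where C3 bears two double bonds to oxygen, one to O8 and one to the former carbonyl oxygen.

Counted from the reactant at its lowest located minimum; in this class one molecule passes through the saddle point; all at B3LYP-D3(BJ)/def2-SVP, geometries and harmonic frequencies too, as an ideal gas at 298.15 K and 1 atm. The Gibbs free energy of activation is the electronic barrier plus the changes in zero-point energy and thermal enthalpy, plus the entropy term, which is minus the temperature times the change in entropy. This reaction's barrier: 33.9 kcal/mol in electronic energy, 31.0 kcal/mol in free energy; the correction is -2.9 kcal/mol. One molecule keeps its translation and nearly all its rotation: the entropy term alone comes to -1.1 kcal/mol. In the 170 reactions counted for this class the median correction is -2.9 kcal/mol, four in five from -3.4 kcal/mol to -2.3 kcal/mol; here it lies inside that range. For a further reaction of the class: its electronic barrier less 2.9 kcal/mol, margin 0.6 kcal/mol: enough in at least four of five counted reactions. For this reaction the median correction gives 31.0 kcal/mol, the computed barrier 31.0 kcal/mol: a gap of 0.0 kcal/mol, inside the margin.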